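`CC[C:2](=[O:1])[SiH2:4]C`

What stands on the reacting atoms? C2 carries an ethyl group, is double-bonded to O1 and is bonded to Si4, and Si4 carries a methyl group and two hydrogens. The step as drawn is `CC[C:2](=[O:1])[SiH2:4]C>>CC[C:2][O:1][SiH2:4]C`. As drawn, from left to right, this step is a 1,2-shift of silicon from carbon to oxygen in an acylsilane. On the right, Si4 sits on O1, and C2 keeps its ethyl group and O1 as its only neighbours. Si4-O1 forms, Si4-C2 breaks, and C2-O1 drops to a single bond.

A sceptic has to ask what a single figure for this change can mean. Does one saddle point have one barrier? How far does the figure move with the kind of energy, and how far with the method? For what comes next, the level is ωB97M-V/def2-TZVP//B3LYP-D3(BJ)/def2-SVP in the gas phase, the energies are given in electronic energy and a barrier is counted from the minimum at the reactant end of the path, unless something else is named.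

The starting figure is a barrier of 29.9 kcal/mol at ωB97M-V/def2-TZVP//B3LYP-D3(BJ)/def2-SVP in the gas phase, in electronic energy, above the minimum at the reactant end of the path. What happens once vibrations enter? The calculation then reports a barrier of 29.2 kcal/mol at ωB97M-V/def2-TZVP//B3LYP-D3(BJ)/def2-SVP in the gas phase, in electronic energy with zero-point energy, above the minimum at the reactant end of the path. Next in line stands a barrier of 28.8 kcal/mol at ωB97M-V/def2-TZVP//B3LYP-D3(BJ)/def2-SVP in the gas phase, in enthalpy, above the minimum at the reactant end of the path. The same comparison can be made on the geometry's own level, where the barrier, counted from the minimum at the reactant end of the path, falls by 1.1 kcal/mol when enthalpy takes the place of electronic energy at B3LYP-D3(BJ)/def2-SVP in the gas phase.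

The free energy of activation is the difference in Gibbs free energy between the saddle point and the starting minimum, the quantity that enters the rate of a step. Here the step has a barrier of 30.0 kcal/mol at ωB97M-V/def2-TZVP//B3LYP-D3(BJ)/def2-SVP in the gas phase, in free energy (harmonic, 1 atm), above the minimum at the reactant end of the path. What does the handling of the low modes do? It brings a barrier of 29.7 kcal/mol at ωB97M-V/def2-TZVP//B3LYP-D3(BJ)/def2-SVP in the gas phase, in free energy (low modes after Grimme, 1 atm), above the minimum at the reactant end of the path. And the standard state? Moving it yields a barrier of 30.0 kcal/mol at ωB97M-V/def2-TZVP//B3LYP-D3(BJ)/def2-SVP in the gas phase, in free energy (harmonic, 1 M), above the minimum at the reactant end of the path and a barrier of 29.7 kcal/mol at ωB97M-V/def2-TZVP//B3LYP-D3(BJ)/def2-SVP in the gas phase, in free energy (low modes after Grimme, 1 M), above the minimum at the reactant end of the path.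

One question remains on the barrier: what happens when the structures stay and the method changes? Keeping the structures of the saddle point and of the minima on both sides as B3LYP-D3(BJ)/def2-SVP gave them, the barrier in electronic energy above the minimum at the reactant end of the path in the gas phase is 37.0 kcal/mol at B3LYP-D3(BJ)/def2-SVP, 33.6 kcal/mol at B3LYP-D3(BJ)/def2-TZVP, 30.1 kcal/mol at M06-2X/def2-TZVP and 29.9 kcal/mol at ωB97M-V/def2-TZVP. How large is each shift against the level that supplied the geometries? In the calculation, from B3LYP-D3(BJ)/def2-SVP to B3LYP-D3(BJ)/def2-TZVP//B3LYP-D3(BJ)/def2-SVP the barrier, counted from the minimum at the reactant end of the path, falls by 3.4 kcal/mol; both barriers are in electronic energy in the gas phase. For the other functional, from B3LYP-D3(BJ)/def2-SVP to M06-2X/def2-TZVP//B3LYP-D3(BJ)/def2-SVP the barrier, counted from the minimum at the reactant end of the path, falls by 6.9 kcal/mol; both barriers are in electronic energy in the gas phase.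

Where does the step lead? The step has a 33.5 kcal/mol reaction energy at B3LYP-D3(BJ)/def2-SVP in the gas phase, in electronic energy, between the minima at the two ends of the path. The same step shows a 27.1 kcal/mol reaction energy at ωB97M-V/def2-TZVP//B3LYP-D3(BJ)/def2-SVP in the gas phase, in electronic energy, between the minima at the two ends of the path.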